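Which bonds change, and between which labelled atoms, in the step `N#Cc1ccc([N:8]=[N+:1]=[N-:7])cc1.O=C(C(F)(F)F)[CH:2]=[CH2:9]>>N#Cc1ccc([N:8]2[N:1]=[N:7][C@@H:2](C(=O)C(F)(F)F)[CH2:9]2)cc1`, and where does the computed barrier of this step stand in its class?

The azide group sits on a benzene ring, bonded to it through N8, and that ring bears a cyano group para to N8. N1 is the central nitrogen of the azide, with a formal positive charge, and N7 is its terminal nitrogen, with a formal negative charge. The other molecule is a vinyl ketone: C2 is the inner alkene carbon, carrying one hydrogen and the carbonyl carbon of a trifluoroacetyl group, and C9 is the terminal methylene carbon.

The step drawn here, read from left to right, is a 1,3-dipolar cycloaddition of an azide to an alkene.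

Two bonds form: N8-C9 joins the nitrogen on the benzene ring to the methylene end, and N7-C2 joins the terminal nitrogen to the carbon that carries the trifluoroacetyl group. C9-C2 drops to a single bond, and N8-N1 drops to a single bond. The formal charges on N1 and N7 are absent from the product, where N8 carries three single bonds, to the benzene ring, N1 and C9. The product is a triazoline with a five-membered ring of N8, N1, N7, C2 and C9. In it, C2 is a stereocentre, drawn as one configuration and bearing hydrogen, the trifluoroacetyl group, N7 and C9. At the saddle point the reacting atoms form a ring of five atoms, and the carbonyl group on C2 is s-cis, its oxygen on the same side of its bond to C2 as the double bond C9-C2.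

Every structure stays as optimised in the gas phase; a solvent model changes the energy alone; one level serves throughout, B3LYP-D3(BJ)/def2-SVP, and the energies are electronic; every barrier is taken from the separated molecules. This step's barrier is 9.2 kcal/mol in the gas phase and 9.1 kcal/mol in a conductor-like polarizable continuum model of toluene; that makes a shift of -0.1 kcal/mol. Looking at all 759 counted steps of this class, the shifts centre on a median of +0.9 kcal/mol, with eight of ten inside +0.4 kcal/mol to +1.6 kcal/mol; this step belongs to those counted and lies below that span. Where a further step of this class comes in, the barrier in the gas phase plus 0.9 kcal/mol serves as the estimate of the one in the conductor-like model of toluene; the margin on that is 0.7 kcal/mol, the farthest that the span runs from its median; the margin speaks of the shift alone and leaves open whether the continuum model is right; the margin of this class is larger than half of its median shift (0.7 kcal/mol against 0.9 kcal/mol): in eight of ten counted steps the barrier shifts the same way, by +0.4 kcal/mol at one end and +1.6 kcal/mol at the other. Carried out on this step, the rule gives 9.2 kcal/mol plus 0.9 kcal/mol, that is 10.1 kcal/mol, beside 9.1 kcal/mol computed in the conductor-like model of toluene; the gap, 1.0 kcal/mol, lies outside the margin; without the 0.9 kcal/mol of the rule the gap is 0.1 kcal/mol, the smaller of the two: here the 0.9 kcal/mol takes the estimate further off.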